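`[CH2:2]1[CH2:5][CH2:1][CH2:7][CH:3]([CH2:4]1)[N:6](C(=O)c1cc2nc([nH]c2cc1)NC(c1sccc1)=O)C`

A methyl group and a carbonyl sit on the amide nitrogen N6, and that nitrogen is bonded to C3 of a cyclohexane ring, whose neighbouring methylene carbons are C4 and C7. Beyond the carbonyl lies a benzimidazole, which carries a thiophene amide on its imidazole ring. `[CH2:2]1[CH2:5][CH2:1][CH2:7][CH:3]([CH2:4]1)[N:6](C(=O)c1cc2nc([nH]c2cc1)NC(c1sccc1)=O)C` The moving part is the ring C3-C7-C1-C5-C2-C4, and the whole amide side stays attached at C3 throughout. What happens here is a cyclohexane ring passing out of its chair. In the chair, N6 on C3 is equatorial. The geometries and energies are those of a neural network potential named OrbMol v2.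

The forecaster began from the unsubstituted ring, taking its chair-to-twist inversion as the baseline for an ordinary saturated carbocycle. Leaving the chair, it reasoned, forced adjacent ring atoms towards a plane, which eclipsed several carbon-carbon bonds at once and strained the angles, and that half-chair-like crest set the cost. Beyond the crest, it judged, the flexible twist form won back part of that cost while keeping some eclipsing and cross-ring contact. The only substituent, the tertiary amide nitrogen N6, started in its most comfortable position, and the forecaster pictured its methyl group and carbonyl pressing on C3, C4 and C7, with the hydrogen on C3 lying roughly in the amide plane. As the torsions around C3 changed, that group stood to feel somewhat more contact with the neighbouring methylene groups, yet the ring could flatten its far side around C1, C5 and C2 and keep N6 pseudo-equatorial, so the penalty looked small and partly offset by relief of crowding already present in the chair. The benzimidazole, the thiophene amide and their hydrogen-bonding groups seemed remote spectators, provided the amide did not rotate. The forecaster therefore committed to values near those of the parent ring, nudged slightly upward at the barrier.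

The calculation then followed the ring itself. A chair lies at the start and a boat-like form at the end. The ring's puckering amplitude is 0.58 Å in the chair, 0.59 Å at the top and 0.77 Å in the boat-like form. The measure is gas-phase electronic energy, from the first minimum. The path passes through a saddle point 11.0 kcal/mol above the start. One starting conformer lies behind the barrier. On the barrier the forecaster said 10.8 kcal/mol, which is 0.2 kcal/mol too low. The potential imitates ωB97M-V with def2-TZVPD. The second minimum sits 6.6 kcal/mol above the first. The boat-like form faces a return barrier of 4.4 kcal/mol. On end minus start the forecaster named 5.6 kcal/mol, which is 1.0 kcal/mol too low. This is the first leg of a ring inversion; the way on to the other chair was not computed.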